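At the reactant end of the path stand two molecules, and the step as drawn is `CC(C)(C)[N+:2](=[CH2:8])[O-:7].COC[C:5]#[CH:9]>>COC[C:5]1=[CH:9][CH2:8][N:2](C(C)(C)C)[O:7]1`. As drawn, from left to right, this step is a 1,3-dipolar cycloaddition of a nitrone to an alkyne.

One partner is `CC(C)(C)[N+:2](=[CH2:8])[O-:7]`. Its N2 carries a formal positive charge. N2 is bonded to a tert-butyl group, to O7, which carries the formal negative charge, and by a double bond to the methylene carbon C8. The other partner is `COC[C:5]#[CH:9]`. Its triple bond joins C5 and C9. C9 is the terminal carbon with its one hydrogen, and C5 bears a methoxymethyl group.

The product side shows what has to happen to these atoms. C8 and C9 are joined in a new bond, C8-C9, and O7 and C5 in another, O7-C5, so a ring closes. That ring has five atoms: C5, C9, C8, N2 and O7. C8-N2 drops to a single bond. C9-C5 stands as a double bond in the drawing of the product, where the partner has a triple bond. The tert-butyl group stays on N2, and the methoxymethyl group stays on C5, now a ring carbon.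

The energies of this path need a convention. Unless something else is named, barriers are counted from the complex of the two partners and given in electronic energy, in the gas phase, at B3LYP-D3(BJ)/def2-SVP. By bond order is meant the Wiberg bond order in the IAO basis, by charge the IAO charge. Where do C8, C9, O7 and C5 stand near the start of the stretch in which the bonds change? The point at 4% of the stretch of the path in which the bonds change has an electronic energy at B3LYP-D3(BJ)/def2-SVP in the gas phase of 5.5 kcal/mol above the complex of the two partners, with 2.62 Å for C8-C9 (bond order 0.07), 2.48 Å for O7-C5 (0.07).

The next open matter is the saddle point of this path. Where does the transition state lie along the stretch? The transition state is reached at 39% of the stretch of the path in which the bonds change.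

The two forming bonds are C8-C9 and O7-C5. Judged by them, is the transition state early or late? Early or late is judged here by the bond orders: on average the two forming bonds have come 32% of their way at the transition state (early under 40%, late over 60%), which makes it early; the place on the way, in per cent of the stretch, is a second measure.

The height of the saddle point comes next. How high does the path reach there? The climb comes out as a barrier that comes to 12.8 kcal/mol above the complex of the two partners, in electronic energy at B3LYP-D3(BJ)/def2-SVP in the gas phase. Beside it stands a barrier that comes to 16.3 kcal/mol above the complex of the two partners, in electronic energy at ωB97M-V/def2-TZVP//B3LYP-D3(BJ)/def2-SVP in the gas phase. The path runs in one stage.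

Past the saddle point, the atoms to read are again C8, C9, O7 and C5. How do they stand at the close of the stretch? The point at 99% of the stretch of the path in which the bonds change has an electronic energy at B3LYP-D3(BJ)/def2-SVP in the gas phase of 31.8 kcal/mol below the complex of the two partners, with 1.54 Å for C8-C9 (bond order 0.99), 1.44 Å for O7-C5 (0.98). At 99% of that stretch the path is not yet at its end: the energy there lies 12.3 kcal/mol above the minimum at the product end of the path. The step has a reaction energy of -44.1 kcal/mol between the minima at the two ends of the path, in electronic energy at B3LYP-D3(BJ)/def2-SVP in the gas phase.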